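`CC(C)CC(C)(C)[C:1]#[CH:3].Cl[B:2](Cl)[Cl:5]>>CC(C)CC(C)(C)/[C:1](=[CH:3]/[Cl:5])[B:2](Cl)Cl`

`CC(C)(c1ccc([N+](=O)[O-])cc1)[C:1]#[CH:3].Cl[B:2](Cl)[Cl:5]>>CC(C)(c1ccc([N+](=O)[O-])cc1)/[C:1](=[CH:3]/[Cl:5])[B:2](Cl)Cl`

One class holds both reactions shown: taken from left to right as drawn, either one is a haloboration of an alkyne, boron and the halogen adding to one side over four centres.

Both reactions use the same reagent, boron trichloride, in which B2 carries Cl5 and two other chlorines, and both use the same alkyne end, with C1 triple-bonded to the terminal carbon C3. On the left-hand side of the isobutyl member stand two molecules: boron trichloride and an alkyne whose C1 is bonded to a carbon bearing two methyl groups and the isobutyl group. The left-hand side of the 4-nitrophenyl member has the same two partners, with the 4-nitrophenyl group on that carbon in place of the isobutyl group. Each right-hand side is one molecule, an alkene with boron on C1 and chlorine on C3.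

For both members, the right-hand side has two bonds that the left-hand side lacks, C1-B2 and C3-Cl5. B2-Cl5 is gone, and C1-C3 is drawn triple on the left and double on the right.

The one group that changes between the members is isobutyl against 4-nitrophenyl. On both sides of each reaction it sits on the carbon next to C1, and so on none of the atoms whose bonds change. Its attaching atom, the methylene carbon of the isobutyl group or a ring carbon of the 4-nitrophenyl group, stands two bonds from C1 and three from C3. In the 4-nitrophenyl group, the nitro group sits on the ring carbon opposite that attaching atom.

The level B3LYP-D3(BJ)/def2-SVP and electronic energy are common to the four reaction energies; two reaction energies within 1.0 kcal/mol of each other are too close to call; otherwise the more negative one is named as the lower; in the solvent model no structure is relaxed again: reactants and products stand as optimised in the gas phase; one definition serves both members: right-hand side less left-hand side, taken between the separate, relaxed molecules of the two sides.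

Taken in the gas phase, the reaction energy is -18.5 kcal/mol in the isobutyl member's case and -19.4 kcal/mol in the 4-nitrophenyl member's; neither is named as the lower, since 0.9 kcal/mol is too close to call.

In a conductor-like polarizable continuum model of toluene, -18.0 kcal/mol is computed as the reaction energy of the isobutyl member, -19.1 kcal/mol as that of the 4-nitrophenyl member, so that the 4-nitrophenyl member lies 1.1 kcal/mol lower.

The 4-nitrophenyl member's reaction energy less the isobutyl member's equals the energy of an exchange on paper, in which the 4-nitrophenyl member's reaction runs forwards and the isobutyl member's backwards.

Putting the conductor-like model of toluene in place of the gas phase shifts the isobutyl member's reaction energy by +0.5 kcal/mol and the 4-nitrophenyl member's by +0.3 kcal/mol; the difference between the two changes by 0.2 kcal/mol, from -0.9 kcal/mol to -1.1 kcal/mol.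

From 61 reactions of this class 52 pairs were formed and counted: the median shift of a reaction energy is 0.6 kcal/mol in size, the median change of a difference 0.2 kcal/mol; eight in ten differences change by 0.2 kcal/mol or less; a lower member is named in the gas phase in 28 pairs; in the conductor-like model of toluene that member stays lower in 26, gives way in none, and the call is too close in 2; this pair is one of the pairs counted for the class.

Looking ahead to the next pair of this class, estimate the difference in the conductor-like model of toluene by the one in the gas phase; eight times out of ten the two lie within 0.2 kcal/mol; the ranking is kept in 26 of 28 ranked pairs; single reaction energies are shifted at least twice as much, 0.6 kcal/mol against 0.2 kcal/mol in the median; the accuracy of the continuum model is not what these counts test.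

This pair's own difference changes by 0.2 kcal/mol between the two settings, within the rule's 0.2 kcal/mol; the call is too close in the gas phase; in the conductor-like model of toluene the lower reaction energy belongs to the 4-nitrophenyl member.

How often such an estimate holds was counted on some computed cases of the class; for further cases it may hold less often.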